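`CC[CH:5]=[N+:1]=[N-:8].C[C:9](C(=O)C(F)(F)F)=[CH2:6]`

How high is the barrier of this step, and how far does that number depend on the level of theory?

Start with the ring in which the bonds change: at the saddle point the reacting atoms C5, N1, N8, C6 and C9 form a ring of five atoms, in the reaction `CC[CH:5]=[N+:1]=[N-:8].C[C:9](C(=O)C(F)(F)F)=[CH2:6]>>CC[C@@H:5]1[N:1]=[N:8][CH2:6][C@@:9]1(C)C(=O)C(F)(F)F`. As drawn, from left to right, this step is a 1,3-dipolar cycloaddition of a diazo compound to an alkene.

Now read the two molecules off the drawing. In `CC[CH:5]=[N+:1]=[N-:8]`, C5 carries an ethyl group and is joined to N1, and N1 is joined to the terminal N8. In `[CH2:6]=[C:9](C)C(=O)C(F)(F)F`, C9 carries a methyl group and a carbonyl group that bears the trifluoromethyl group, and C9 is double-bonded to the methylene end C6. Two bonds form: C5-C9 and N8-C6. C5-N1 drops to a single bond, and C9-C6 drops to a single bond. In the drawn product, N1 and N8 stand side by side in the ring, between C5 and C6.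

Your question has two parts. How high does the saddle point stand above the two molecules? And what number comes out when the energy is taken at other levels on the same structures? The saddle point and the minima on both sides were optimised at B3LYP-D3(BJ)/def2-SVP in the gas phase, and every other level here is a single point on those geometries. The level here is B3LYP-D3(BJ)/def2-SVP in the gas phase and the kind of energy electronic energy, save where another is named; a barrier is measured from the separated molecules. On these structures the step has a barrier above the separated molecules, in electronic energy at B3LYP-D3(BJ)/def2-SVP in the gas phase that comes to 4.5 kcal/mol.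

What do the single points give? The calculation returns a barrier above the separated molecules, in electronic energy at B3LYP/6-31G(d)//B3LYP-D3(BJ)/def2-SVP in the gas phase that comes to 12.7 kcal/mol. The next single point yields a barrier above the separated molecules, in electronic energy at PBE0-D3(BJ)/def2-TZVP//B3LYP-D3(BJ)/def2-SVP in the gas phase that comes to 6.3 kcal/mol. The third brings a barrier above the separated molecules, in electronic energy at ωB97X-D/6-311+G(d,p)//B3LYP-D3(BJ)/def2-SVP in the gas phase that comes to 8.4 kcal/mol.

And what separates the two ends of the step? The geometry's own level assigns it a reaction energy between the separate, relaxed molecules of the two sides, in electronic energy at B3LYP-D3(BJ)/def2-SVP in the gas phase that comes to -31.5 kcal/mol. The single points in the same order give a reaction energy between the separate, relaxed molecules of the two sides, in electronic energy at B3LYP/6-31G(d)//B3LYP-D3(BJ)/def2-SVP in the gas phase that comes to -24.7 kcal/mol, then a reaction energy between the separate, relaxed molecules of the two sides, in electronic energy at PBE0-D3(BJ)/def2-TZVP//B3LYP-D3(BJ)/def2-SVP in the gas phase that comes to -35.7 kcal/mol. The third single point has a reaction energy between the separate, relaxed molecules of the two sides, in electronic energy at ωB97X-D/6-311+G(d,p)//B3LYP-D3(BJ)/def2-SVP in the gas phase that comes to -37.4 kcal/mol.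

How far does each barrier stand from the one at the geometry's own level? Take the levels in the same order again. For the opening single point, from B3LYP-D3(BJ)/def2-SVP to B3LYP/6-31G(d)//B3LYP-D3(BJ)/def2-SVP the barrier, counted from the separated molecules, rises by 8.2 kcal/mol; both barriers are in electronic energy in the gas phase. Next in line, from B3LYP-D3(BJ)/def2-SVP to PBE0-D3(BJ)/def2-TZVP//B3LYP-D3(BJ)/def2-SVP the barrier, counted from the separated molecules, rises by 1.8 kcal/mol; both barriers are in electronic energy in the gas phase. And for the third single point, from B3LYP-D3(BJ)/def2-SVP to ωB97X-D/6-311+G(d,p)//B3LYP-D3(BJ)/def2-SVP the barrier, counted from the separated molecules, rises by 3.9 kcal/mol; both barriers are in electronic energy in the gas phase.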